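Bonds to make and break in `C[C:5](=O)[NH:1][C:4](C)(C)[O:2]O>>C[C:4](C)=[NH:1].C[C:5](=O)[O:2]O`: C5-O2 has to form, N1-C5 and C4-O2 have to break, and C4-N1 rises to a double bond. By its class are meant the steps of two public data sets, computed anew, that share its pattern of bonds formed, broken and changed in order between the same elements.

Now the reactant as drawn. `C[C:5](=O)[NH:1][C:4](C)(C)[O:2]O` is an acetamide: C5 is the carbonyl carbon, carrying a methyl group and a doubly bonded oxygen, and its third bond goes to N1. N1 carries one hydrogen, and its other bond goes to C4. C4 is a saturated carbon with four single bonds, to two methyl groups, to N1 and to O2. O2 is the inner oxygen of a hydroperoxy group; the outer oxygen carries the hydrogen of that group and stays on O2 through the whole step. The oxygen-oxygen bond stands on neither list of changes, and neither does the hydrogen on N1. No atom in the drawing has a formal charge.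

The reacting atoms make up a chain: C5, N1, C4, O2. The new bond C5-O2 joins the two ends of that chain, and at the saddle point the reacting atoms form a ring of four atoms. All the bonds that change are edges of that ring.

One molecule becomes two. `C[C:4](C)=[NH:1]` is the imine of acetone, new in it the carbon-nitrogen double bond, with C4 bearing its two methyl groups and N1 its hydrogen. `C[C:5](=O)[O:2]O` is peracetic acid, new in it the bond from the acetyl carbon C5 to O2, which bears the outer oxygen and its hydrogen.

Electronic energies in the gas phase, barriers from the minimum at the reactant end of the path; both levels on geometries from B3LYP-D3(BJ)/def2-SVP. 54.2 kcal/mol at M06-2X/def2-TZVP, 50.5 kcal/mol at ωB97M-V/def2-TZVP: this step's barrier moves by -3.7 kcal/mol between the two. Of its class 143 steps are computed alike: for them that move has a median of -3.2 kcal/mol, and eight of ten lie between -3.8 kcal/mol and -2.0 kcal/mol: this step lies inside that span. The barrier at M06-2X/def2-TZVP with the class's median added came within 1.2 kcal/mol of the barrier at ωB97M-V/def2-TZVP in eight of ten or more of these steps: allow for as much on a next step of the class. On this step itself 54.2 kcal/mol with the median added gives 51.0 kcal/mol, 0.5 kcal/mol from the 50.5 kcal/mol at ωB97M-V/def2-TZVP: within that allowance; without the median added the miss is 3.7 kcal/mol; this step is one of the 143 steps counted.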